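In `C[C:5]#[N+:4][N-:6]/[CH:3]=[N:9]/C(F)(F)F>>C[c:5]1[n:4][n:6][cH:3][n:9]1C(F)(F)F`, a methyl group sits on C5 and a trifluoromethyl group on N9, and C3, next to N9, carries one hydrogen.

As drawn, from left to right, this step is a ring closure of an N-imidoyl nitrile imine to a 4H-1,2,4-triazole.

What is the molecule on the left? It is an open chain of five atoms in a row, C5, N4, N6, C3 and N9, with the methyl and trifluoromethyl groups at its two ends. C5-N4 is drawn as a triple bond and C3-N9 as a double bond. N4 bears a formal positive charge and N6 a formal negative one.

What is the molecule on the right? It is a ring of five atoms, drawn with no formal charge on any of them. The methyl and trifluoromethyl groups stand on neighbouring ring atoms.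

Which bond is new? C5-N9 forms and closes the ring. It is the one bond on the right that has no counterpart on the left, and no bond between two atoms of the chain breaks.

What becomes of the bonds already there? C5-N4 goes from triple to double as drawn. C3-N9 drops to a single bond. N6-C3 rises to a double bond. The charges on N4 and N6 are gone.

The two reaction energies told here are taken between the reactant and the product, each at its lowest located minimum, as the product side's energy less the reactant side's; energies, geometries and harmonic frequencies alike come from B3LYP-D3(BJ)/def2-SVP, gas phase; throughout this class one molecule becomes another.

This step has an electronic reaction energy of -41.4 kcal/mol; with zero-point energy it stands at -39.5 kcal/mol: a correction of +1.9 kcal/mol.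

Zero-point energy is what vibrations hold even at absolute zero; as many molecules leave as entered, and what changes is how stiff the vibrations are.

Class aside, over 14,077 computed steps in which one molecule becomes another, none larger than 26 non-hydrogen atoms, the corrections have their median at 0.0 kcal/mol; -0.9 kcal/mol to +1.8 kcal/mol holds four in five; without a class to go by, the estimate is the electronic reaction energy itself, give or take 1.8 kcal/mol.

Counting this class alone, 33 steps give a median correction of +2.3 kcal/mol, four in five between +2.1 kcal/mol and +2.9 kcal/mol; this step lies under that range.

With the class known, add 2.3 kcal/mol to a further step's electronic reaction energy to get the one with zero-point energy, with a margin of 0.6 kcal/mol, that range's farthest reach from its median; both margins are on the correction between the two kinds of energy, neither on the level's own error.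

Worked on this step, the rule by the count of molecules keeps -41.4 kcal/mol; computed: -39.5 kcal/mol; 1.9 kcal/mol apart, outside the count's margin of 1.8 kcal/mol.

Worked with the class's median, -41.4 kcal/mol plus 2.3 kcal/mol comes to -39.1 kcal/mol, 0.4 kcal/mol from the computed -39.5 kcal/mol, inside the class's margin of 0.6 kcal/mol; on this step the class's rule is the closer of the two; since the class's margin is the longer side of the class's range, a step beyond the end nearer the median can still lie inside that margin.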